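The groups on the reacting atoms can be read straight off the drawing: `CO/[C:3](=[N:2]\C)[N-:5][N+:6]#[C:4]c1ccncc1>>CO[c:3]1[n:2](C)[c:4](-c2ccncc2)[n:6][n:5]1`. The step drawn here, read from left to right, is a ring closure of an N-imidoyl nitrile imine to a 4H-1,2,4-triazole. The molecule on the left is an open chain. At one end stands C4, which carries a pyridyl group, attached through the ring carbon opposite the pyridine nitrogen, and is triply bonded to N6. N6 bears the formal positive charge and is joined to N5, which bears the formal negative charge. N5 is bonded to C3, a carbon that carries a methoxy group and is double-bonded to N2. At the other end stands N2, which carries a methyl group. The new bond is C4-N2, and it joins the two ends of the chain into a five-membered ring of C3, N2, C4, N6 and N5. C3-N2 drops to a single bond, N5-C3 rises to a double bond, and C4-N6 drops from triple to double. The product carries no formal charges, and N2 is now a ring nitrogen bearing the methyl group.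

The two barriers told here count from the reactant at its lowest located minimum; in this class one molecule passes through the saddle point; all at B3LYP-D3(BJ)/def2-SVP in the gas phase, the geometries and harmonic frequencies too. Vibrations keep half a quantum each even at absolute zero: the zero-point energy; its change on the way to the saddle point goes into the barrier. This step's barrier goes from 5.4 kcal/mol in electronic energy to 5.0 kcal/mol with zero-point energy: by -0.4 kcal/mol. Four in five of 65 counted steps of the class show a correction from -0.6 kcal/mol to -0.4 kcal/mol, median -0.5 kcal/mol; this step's correction lies at the upper end of that range. To estimate a further step of this class, take 0.5 kcal/mol off its electronic barrier and expect to be within 0.1 kcal/mol, as for at least four in five counted steps. Here: 4.9 kcal/mol with the median correction, 5.0 kcal/mol by the calculation: 0.1 kcal/mol apart, inside the margin.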